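In `CC(C)O[c:4]1nc[cH:5][n:6][n:8]1.FC(F)C[C:9]#[CH:1]>>CC(C)O[c:4]1nc[cH:5][c:9](CC(F)F)[cH:1]1.[N:6]#[N:8]`, the bonds to be made are C4-C1 and C5-C9, and the bonds to be broken are C4-N8 and N6-C5. As drawn, from left to right, this step is a Diels-Alder reaction of a triazine or pyridazine with an alkyne in which dinitrogen leaves in the same kinetic step. From the saddle point the path followed at this level leads down to the aromatic ring and dinitrogen and passes the bicyclic adduct's geometry without stopping at a minimum.

One reactant is a triazine, a six-membered ring of three carbon and three nitrogen atoms. Going round it from C4, one meets an unlabelled ring nitrogen, an unlabelled ring carbon with its hydrogen, then C5, N6 and N8, and N8 is bonded back to C4. C4 and C5 stand across the ring from each other, with two ring atoms between them on either path. C4 carries an isopropoxy group through its oxygen, and C5 carries a hydrogen. The other reactant is a terminal alkyne of four carbons. C1 is one end of its triple bond and carries a hydrogen; C9 is the other end and carries a methylene group, which is bonded to a difluoromethyl group.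

The product side also holds two molecules. One is a pyridine, a six-membered ring with a single nitrogen atom, the unlabelled atom bonded to C4. Two of its ring atoms, C1 and C9, come from the alkyne and stand next to each other between C4 and C5, where the triazine has N8 and N6. C9 is the ring atom that bears the side chain, a difluoroethyl group. The other product is dinitrogen, made up of N6 and N8 joined by a triple bond.

All energies are electronic energies in the gas phase; each reaction energy is taken between the separate, relaxed molecules of the two sides; only the level of the energy changes: the geometries are those of B3LYP-D3(BJ)/def2-SVP. The reaction energy of this step is -99.0 kcal/mol at B3LYP-D3(BJ)/def2-SVP, -100.6 kcal/mol at ωB97M-V/def2-TZVP; that is a shift of -1.6 kcal/mol. Among the 156 steps counted for this class, shifts run from -3.2 kcal/mol to -1.1 kcal/mol in eight cases of ten, with a median of -2.1 kcal/mol; this step is among those counted and lies inside that span. For a further step in this class, take 2.1 kcal/mol off its reaction energy at B3LYP-D3(BJ)/def2-SVP to estimate the one at ωB97M-V/def2-TZVP, with a margin of 1.1 kcal/mol, that span's farthest reach from its median; what the margin covers is the shift's spread among the counted steps, not the error of either level. For this step the rule yields -99.0 kcal/mol less 2.1 kcal/mol, that is -101.1 kcal/mol; at ωB97M-V/def2-TZVP the calculation gives -100.6 kcal/mol; 0.5 kcal/mol apart, inside the margin.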